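The forecaster could see the drawn structures, the list of bonds that change, and the shape of the reacting atoms. It could see no energy, no length and no bond order. The reactant is `C[C:6](C)([C:5]#N)[C:8](=O)[NH:9]N`. The products are `C[C:6](C)=[C:8]=O` and `N#[C:5][NH:9]N`.

What has to happen can be read off these drawings. The cyano carbon C5 sits on the quaternary carbon C6, which also bears two methyl groups and the carbonyl carbon C8. C8 is bonded to N9, and N9 carries the terminal amino group. In the products C5 is attached to N9. The N9-C5 bond forms, C6-C5 breaks, N9-C8 breaks, and C6-C8 rises to a double bond. At the transition state the reacting atoms C6, C5, N9 and C8 form a ring of four atoms.

How high would the barrier be? The forecaster reasoned that a transfer across four centres should be geometrically unfavourable. It reasoned that a strong carbon-carbon bond to the cyano carbon would have to stretch and that the stabilisation of the amide linkage would have to be given up. The forecaster thought that the two methyl groups would help the developing ketene double bond. It thought that the cyano carbon could bond to both termini at once through its pi system. It thought that the amino group on N9 would ease the attack on C5. The forecaster judged that these aids would fall short of paying for the four-membered arrangement, and it expected a high barrier.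

What would the saddle point look like? The forecaster expected the breaking bond from C6 to the cyano carbon to be clearly stretched. It expected the new bond from N9 to be only partly made and somewhat the shorter of the two, since it thought the cyano carbon should be electrophilic. The forecaster pictured making and breaking as about equally advanced, and it concluded that the transition state would be central.

Now the geometry of the forming bond. The optimised saddle point has an N9-C5 distance of 1.50 Å at the transition state, and the path ends with an N9-C5 distance of 1.33 Å at the product end of the path. The blind forecast of 1.90 Å for N9-C5 at the transition state came out 0.40 Å too long.

Next comes the bond that releases the cyano group. The path starts from a C6-C5 distance of 1.47 Å at the reactant end of the path, and the calculation finds a C6-C5 distance of 1.62 Å at the transition state. For this distance, the forecast of 2.05 Å for C6-C5 came out 0.43 Å too long.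

The third bond of the ring is the amide link. It goes from an N9-C8 distance of 1.37 Å at the reactant end of the path to an N9-C8 distance of 2.05 Å at the transition state.

How high is the climb? As a convention, energies are given in electronic energy at ωB97M-V/def2-TZVP//B3LYP-D3(BJ)/def2-SVP in the gas phase, unless something else is named, and a barrier is counted from the minimum at the reactant end of the path. The four-membered saddle point stands at a barrier in electronic energy above the minimum at the reactant end of the path at ωB97M-V/def2-TZVP//B3LYP-D3(BJ)/def2-SVP in the gas phase that comes to 86.5 kcal/mol. On the height, the blind forecast of 55.0 kcal/mol for the barrier in electronic energy above the minimum at the reactant end of the path at ωB97M-V/def2-TZVP//B3LYP-D3(BJ)/def2-SVP in the gas phase came out 31.5 kcal/mol too low. The fragmentation itself comes with a reaction energy of 43.1 kcal/mol in electronic energy between the minima at the two ends of the path at ωB97M-V/def2-TZVP//B3LYP-D3(BJ)/def2-SVP in the gas phase.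

How far have the bonds come at the top? Throughout, charges are IAO charges and bond orders are Wiberg bond orders in the IAO basis, at B3LYP-D3(BJ)/def2-SVP. N9-C5 stands at 68% of its change in bond order at the transition state, and N9-C8 stands at 71% of its change in bond order. C6-C5 stands at 26% of its change in bond order. Contrary to the forecaster's picture of about equal progress, the making of N9-C5 runs ahead of the breaking of C6-C5. On average the three forming and breaking bonds stand at 55% of their change in bond order. As to where the saddle point lies on the path, the blind forecast that the transition state would be central holds: the transition state is central.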